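Read the bonds to be made and broken off the labels in `[CH2:1]=[S+:5][O-:6].C[C:2]#[C:9]C=O>>C[C:2]1=[C:9](C=O)[CH2:1][S:5][O:6]1`. As drawn, from left to right, this step is a 1,3-dipolar cycloaddition of a sulfine (a thiocarbonyl oxide) to an alkyne. What do you have on the left? The sulfine is a chain of C1, S5 and O6: a methylene end C1 double-bonded to S5, which carries the positive charge, and O6, which carries the negative charge. Its partner is a four-carbon alkyne: C2 bears a methyl group, C9 bears a formyl group, and a triple bond joins C2 and C9. Which bonds are new on the right? C1-C9 forms, and O6-C2 forms. Which are gone? C1-S5 drops to a single bond, and C9-C2 drops to a double bond. The product is a neutral five-membered ring of C2, C9, C1, S5 and O6, with both formal charges gone. A reaction energy is the difference between the separate, relaxed molecules of the two sides; only the level of the energy changes: the geometries are those of B3LYP-D3(BJ)/def2-SVP; electronic energies in the gas phase are used throughout. This step's reaction energy reads -74.1 kcal/mol at B3LYP-D3(BJ)/def2-SVP and -55.6 kcal/mol at B3LYP-D3(BJ)/def2-TZVP: the reaction energy shifts by +18.5 kcal/mol. For this class (679 counted steps), shifts run from +17.7 kcal/mol to +20.7 kcal/mol in eight cases of ten, with a median of +19.0 kcal/mol; among those counted, this step lies inside that span. As to a further step of the class, its reaction energy at B3LYP-D3(BJ)/def2-SVP plus 19.0 kcal/mol stands for the one at B3LYP-D3(BJ)/def2-TZVP, usually to within 1.7 kcal/mol (how far the span above reaches from its median); that margin is on the change of level alone. On this step: -74.1 kcal/mol plus 19.0 kcal/mol gives -55.1 kcal/mol; the calculation at B3LYP-D3(BJ)/def2-TZVP has -55.6 kcal/mol, 0.5 kcal/mol away, inside the margin.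

How often such an estimate holds was counted on some computed cases of the class; for further cases it may hold less often.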